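As drawn in `CCC[CH2:6][C:2]Cl>>CCC/[CH:6]=[CH:2]\Cl`, a chlorine atom is bonded to C2 and a propyl group to the neighbouring carbon C6. The step drawn here, read from left to right, is a 1,2-shift of hydrogen in a singlet carbene. On the left stands `CCC[CH2:6][C:2]Cl`, a chain of five carbons that ends in the carbene centre C2, which has two bonds and carries no hydrogen. C6 is a methylene carbon, and H6 is one of its two hydrogens. On the right stands `CCC/[CH:6]=[CH:2]\Cl`, an alkene and an isomer of the reactant. The product side has one new bond, H6-C2, and has lost one, H6-C6. C6-C2 rises to a double bond. Each end of that double bond carries one hydrogen: the former H6 on C2 and the second hydrogen of the former methylene on C6. The drawing places the propyl group and the chlorine atom cis to each other across C6-C2. In this class one molecule becomes another; geometries, harmonic frequencies and energies are all computed at B3LYP-D3(BJ)/def2-SVP in the gas phase; each reaction energy is the difference between the reactant and the product, each at its lowest located minimum: what the product side has, less what the reactant side has. A correction of +1.9 kcal/mol leads from this step's reaction energy of -62.4 kcal/mol in electronic energy to -60.5 kcal/mol with zero-point energy. Every vibration keeps some energy even at absolute zero, its zero-point energy; no molecule is gained or lost here, so the correction reflects stiffer or softer vibrations, not more or fewer of them. Over 14,077 computed steps of every class in which one molecule becomes another (up to 26 non-hydrogen atoms), the corrections centre on a median of 0.0 kcal/mol, with four in five between -0.9 kcal/mol and +1.8 kcal/mol; so a step of no known class is estimated by its electronic reaction energy unchanged, with 1.8 kcal/mol as the margin. In this one class 117 steps are counted: median correction +1.6 kcal/mol, four fifths of them between +0.8 kcal/mol and +2.0 kcal/mol; this step lies inside that range. The reaction energy with zero-point energy of a further step of this class is estimated by its electronic reaction energy plus 1.6 kcal/mol, the margin being 0.8 kcal/mol, as far as that range reaches from the median; the two margins come from how far the corrections scatter; the error of the level itself is in neither. This step by the coarser rule: -62.4 kcal/mol unchanged, against -60.5 kcal/mol from the calculation, a gap of 1.9 kcal/mol, outside that rule's margin of 1.8 kcal/mol. The class's rule on this step: -62.4 kcal/mol plus 1.6 kcal/mol gives -60.8 kcal/mol, 0.3 kcal/mol from the computed -60.5 kcal/mol, inside the class's margin of 0.8 kcal/mol; on this step the class's rule is the closer of the two.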